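Take this step, `[F:8][C:6][F:4].CC(C)(C(=O)C(F)(F)F)[C:9]#[CH:5]>>CC(C)(C(=O)C(F)(F)F)[C:9]1=[CH:5][C@@:6]1([F:8])[F:4]`, and begin with the bonds: C6-C5 has to be made, C6-C9 has to be made, and as drawn no bond is lost outright. What are the partners? On the left stands the carbene `[F:8][C:6][F:4]`, in which C6 carries the two fluorines F4 and F8 and nothing else. Beside it stands the alkyne `[CH:5]#[C:9]C(C)(C)C(=O)C(F)(F)F`, whose triple bond joins C5 and C9. And on the right? There you find the product `CC(C)(C(=O)C(F)(F)F)C1=CC1(F)F`, a three-membered ring with a double bond in it. As drawn, from left to right, this step is an addition of a singlet carbene to an alkyne (a cyclopropene forms).

Now go through the reacting atoms one by one, and keep your eye on the drawing. Which end of the alkyne is which? C5 is the terminal end: it bears one hydrogen, and its other bonds go to C9. C9 is the inner end, and it bears a quaternary carbon. What sits on that carbon? Two methyl groups and a carbonyl group, and the carbonyl carbon carries a trifluoromethyl group. So the two ends of the triple bond bear different things: a hydrogen on C5, a heavily substituted carbon on C9. The methyl groups and the ketone stand next to C9, with the quaternary carbon between them and the reacting atom.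

What happens to each of the three reacting atoms as you pass from left to right? C6 takes both new bonds: C6-C5 closes one side of the ring and C6-C9 closes the other. F4 and F8 stay on C6, which ends up as the ring carbon with two fluorines. C5-C9 drops to a double bond, and that double bond is the ring's other edge. C5 keeps its hydrogen. C9 keeps its quaternary carbon, and the ketone and the trifluoromethyl group stay as they are in the alkyne. The ring atoms of the product are therefore C5, C6 and C9, and everything else in the molecule is carried along unchanged as drawn.

At B3LYP-D3(BJ)/def2-SVP in the gas phase: electronic energies, counted from the complex of the two partners; a bond's progress is the share made of its change in Wiberg bond order between the path's two ends. The step has a barrier of 8.9 kcal/mol and a reaction energy of -52.0 kcal/mol. At the saddle point C6-C5 measures 2.52 Å (bond order 0.36) and C6-C9 measures 1.93 Å (bond order 0.42). On the mean the two forming bonds have come 37% of their way at the saddle point; the 207 steps of its class computed alike show a median of 27%, eight of ten between 20% and 36%: this step lies at the upper edge of that span, within a point of its end. These steps split at their median reaction energy, -55.8 kcal/mol: the more downhill half has its saddle points at a median of 25%, the other half at 32%: in this class the bonds have come less far at the saddle points of the more downhill steps; this step is of the less downhill half. Its class beside two others computed alike, in the order of their median reaction energies; each gives that median and the median of how far the bonds have come at the saddle points: this step's class, 207 steps: -55.8 kcal/mol, 27%; a four-electron ring opening of a 2H-oxete, 237 steps: -27.4 kcal/mol, 49%; a Chugaev elimination, 110 steps: +5.0 kcal/mol, 46%. Eight of ten or more of the steps of this step's class keep within 9 points of its median; allow for as much on a next step of the class; less far the more downhill that next step is.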